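Bonds to track, with the step drawn as `CC(C)(C)O/[C:7]([CH:9]=[CH2:1])=[CH:2]/[CH:4]=[C:8]=O>>CC(C)(C)O[C:7]1=[CH:9][CH2:1][C:8](=O)[CH:4]=[CH:2]1`: C8-C1 forms and no bond breaks outright. C4-C2 and C7-C9 each rise to a double bond. C8-C4, C2-C7 and C9-C1 each drop to a single bond. Reading the two sides: C8 is the ketene carbon, still bonded to its oxygen, and C1 is the methylene end of the vinyl group on C7. C7 also holds the tert-butoxy group, and that group is still on C7 in the product. Closing C8-C1 gives a drawn ring of six atoms: C7, C9, C1, C8, C4 and C2.

As drawn, from left to right, this step is a six-electron ring closure of a dienylketene to a cyclohexa-2,4-dienone.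

The saddle point and the minima on both sides were optimised at B3LYP-D3(BJ)/def2-SVP, in the gas phase, and every other level below is a single point on those geometries. So, two things to pin down. How high is the climb at the geometry's own level? And what number does each other level give for these same structures?

For the record, energies are given in electronic energy at B3LYP-D3(BJ)/def2-SVP in the gas phase, unless something else is named, and a barrier is counted from the reactant at its lowest located minimum. Starting at home base, the calculation has a barrier in electronic energy above the reactant at its lowest located minimum at B3LYP-D3(BJ)/def2-SVP in the gas phase that comes to 10.8 kcal/mol. Between the two sides there is a reaction energy of -25.8 kcal/mol in electronic energy between the separate, relaxed molecules of the two sides at B3LYP-D3(BJ)/def2-SVP in the gas phase.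

The basis set stays for the next level, and the dispersion correction comes off. This single point yields a barrier in electronic energy above the reactant at its lowest located minimum at B3LYP/def2-SVP//B3LYP-D3(BJ)/def2-SVP in the gas phase that comes to 12.1 kcal/mol. For the two sides it has a reaction energy of -25.5 kcal/mol in electronic energy between the separate, relaxed molecules of the two sides at B3LYP/def2-SVP//B3LYP-D3(BJ)/def2-SVP in the gas phase. Going from B3LYP-D3(BJ)/def2-SVP to B3LYP/def2-SVP//B3LYP-D3(BJ)/def2-SVP, in electronic energy in the gas phase, raises the barrier, counted from the reactant at its lowest located minimum, by 1.2 kcal/mol.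

Now put the correction back and change the basis set instead. The saddle point then stands at a barrier in electronic energy above the reactant at its lowest located minimum at B3LYP-D3(BJ)/def2-TZVP//B3LYP-D3(BJ)/def2-SVP in the gas phase that comes to 11.8 kcal/mol. Here the two sides are separated by a reaction energy of -23.5 kcal/mol in electronic energy between the separate, relaxed molecules of the two sides at B3LYP-D3(BJ)/def2-TZVP//B3LYP-D3(BJ)/def2-SVP in the gas phase. Going from B3LYP-D3(BJ)/def2-SVP to B3LYP-D3(BJ)/def2-TZVP//B3LYP-D3(BJ)/def2-SVP, in electronic energy in the gas phase, moves the barrier, counted from the reactant at its lowest located minimum, by 1.0 kcal/mol, which counts as about the same.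

The remaining two levels share a functional and differ in basis set. One of them assigns the step a barrier in electronic energy above the reactant at its lowest located minimum at M06-2X/6-31G(d)//B3LYP-D3(BJ)/def2-SVP in the gas phase that comes to 12.7 kcal/mol. Its entry for the two sides is a reaction energy of -27.8 kcal/mol in electronic energy between the separate, relaxed molecules of the two sides at M06-2X/6-31G(d)//B3LYP-D3(BJ)/def2-SVP in the gas phase. Going from B3LYP-D3(BJ)/def2-SVP to M06-2X/6-31G(d)//B3LYP-D3(BJ)/def2-SVP, in electronic energy in the gas phase, raises the barrier, counted from the reactant at its lowest located minimum, by 1.9 kcal/mol.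

Last single point, on those same geometries: the saddle point comes out with a barrier in electronic energy above the reactant at its lowest located minimum at M06-2X/def2-TZVP//B3LYP-D3(BJ)/def2-SVP in the gas phase that comes to 14.4 kcal/mol. The two sides are then set apart by a reaction energy of -24.4 kcal/mol in electronic energy between the separate, relaxed molecules of the two sides at M06-2X/def2-TZVP//B3LYP-D3(BJ)/def2-SVP in the gas phase. Going from B3LYP-D3(BJ)/def2-SVP to M06-2X/def2-TZVP//B3LYP-D3(BJ)/def2-SVP, in electronic energy in the gas phase, raises the barrier, counted from the reactant at its lowest located minimum, by 3.6 kcal/mol.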